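First thought on seeing `c1c(ccc(/[N:7]=[CH:1]\c2cccn2[C@H]2O[C@H]([C@H](O)[C@@H]2O)CO)c1)F.C1OCC[C:2](=[CH:4]1)[N:6]1CCC[C@H]1[C:11](=O)[OH:8]>>[C@H]1([C@H]([C@@H](O)[C@@H](O1)CO)O)n1c(ccc1)[C@@H:1]([C@@H:4]1COCC/[C:2]1=[N+:6]1/CCC[C@H]1[C:11]([O-:8])=O)[NH:7]c1ccc(cc1)F`: the forecaster reasoned that acid activation of the imine would make the step possible in the gas phase. In kind, the step is an addition of a proline enamine to an imine.

Reading the drawing for myself: H8 sits on O8 of the carboxylic acid on the proline ring. N6 is the ring nitrogen, and it is bonded to C2, which is double-bonded to C4. C1 is double-bonded to N7. C1 carries the pyrrole ring, and N7 carries the para-fluorophenyl ring. In the product, C1-C4 and N7-H8 are new bonds and H8-O8 is lost. C2-C4 falls to a single bond, N6-C2 becomes a double bond, and C1-N7 becomes single. The product is drawn with a positive N6 and a negative O8.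

Back to the forecaster's reasoning. C4 should attack C1 while the acid hands H8 to N7, all in one cyclic arrangement. The forecaster reasoned that addition with no proton transfer would build up an unsupported charge separation. The forecaster expected the pyrrole nitrogen to make C1 less electrophilic. The forecaster judged the enamine a fairly ordinary nucleophile. A gas-phase zwitterion would get little stabilization from its surroundings. The forecaster argued that association of the partners had mostly paid the entropic cost. The ordered cyclic geometry should cost some free energy all the same, and the lost conjugation of the imine should add to that cost. From these points the forecaster inferred a figure for the barrier.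

For the proton, the forecaster thought transfer should be advanced while the new carbon-carbon bond forms, because N7 would grow more basic under attack at C1. The forecaster expected H8 to sit in a short, strong contact between O8 and N7. H8-O8 should be stretched beyond a normal hydroxyl length. The forecaster guessed that H8 would remain slightly closer to O8, with N7-H8 somewhat longer.

Now the numbers. The energies and coordinates rest on OrbMol v2, which is a neural network potential. Gas-phase free energy (Grimme's treatment of low modes, 1 atm and 298 K) is meant, measured from the complex of both partners.

The step comes out with a barrier of 19.9 kcal/mol. The blind forecast of 15.0 kcal/mol for the barrier turned out 4.9 kcal/mol too low. Across the step the calculation shows a 5.3 kcal/mol reaction energy, from start to end of the path. The start is one located arrangement of the partners, in one conformer, which need not be the lowest.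

On to the bonds: the bond orders are of Wiberg's kind, computed with GFN2-xTB. The bonds that form or break carry a C1-C4 bond order of 0.34 at the saddle, an N7-H8 bond order of 0.76 and an H8-O8 bond order of 0.13. Among the bonds that change their order there are a C2-C4 bond order of 1.37, an N6-C2 bond order of 1.37 and a C1-N7 bond order of 1.37. The acid group adds an O8-C11 bond order of 1.42.

Then the lengths. The new carbon-carbon bond shows C1-C4 measuring 2.18 Å in the transition structure and C1-C4 measuring 1.57 Å at the path's product end. On the oxygen side of the proton there is H8-O8 measuring 1.00 Å in the path's first minimum, and then H8-O8 measuring 1.57 Å at the saddle. The forecast of 1.20 Å for H8-O8 proved 0.37 Å too short. On the nitrogen side the optimised product has N7-H8 of length 1.02 Å at the end of the path, and the saddle point has an N7-H8 separation of 1.06 Å at the saddle. The guess of 1.35 Å for N7-H8 ended up 0.29 Å too long. The potential was fitted to ωB97M-V in def2-TZVPD. One shift fitted to DFT on similar steps lowered the energy of the saddle point by three tenths of a kcal/mol. A hydrogen bond that is not drawn joins a hydroxyl hydrogen of the substrate to a bridging oxygen of the pyranone proline enamine at all three points.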